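`c1cc(ccc1)[C@H]1[C@H]([C@@H]1[NH:1][C:3](=[O:2])[N:5]1[CH2:6][C@@H](CC[CH2:4]1)NS(=O)(=O)c1ccc(cc1)F)c1ccccc1`

We begin with the rings: a piperidine, a cyclopropane with a phenyl group on each of two adjacent carbons, and a fluorophenyl ring on sulfur. A urea carbonyl, C3, joins the piperidine nitrogen N5 to N1, and N1 sits on the remaining cyclopropane carbon. The piperidine carbon next to C6 carries the sulfonamide nitrogen, whose sulfur holds the fluorophenyl ring.

`c1cc(ccc1)[C@H]1[C@H]([C@@H]1[NH:1][C:3](=[O:2])[N:5]1[CH2:6][C@@H](CC[CH2:4]1)NS(=O)(=O)c1ccc(cc1)F)c1ccccc1`

We put the moving part at C3-N5, the bond from the carbonyl carbon to the ring nitrogen. The motion is a rotation around the bond from carbon to nitrogen in a urea. In the starting form C4 stands on the side of O2, and in the final form C6 does. We have one source for everything that follows. The neural network potential OrbMol v2 supplied both energies and geometries. We set down the forecast first, made from the drawing alone.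

The forecaster saw the axis joining a urea carbonyl to a piperidine nitrogen, with its partial double-bond character diluted by N1 donating into the same carbonyl, and on that basis placed the barrier below an amide's. At the transition state, the forecaster pictured the lone pair on N5 turning out of conjugation, N5 pyramidalizing, and C4 and C6 sitting above and below the urea plane. The remaining donation from N1 was thought to strengthen a little and partly make up for the lost resonance, while the tied-back ring eased crowding against the N1 side and trimmed the barrier further. The axis was pictured stretching toward the length of a nearly single bond from an amine-like nitrogen to a carbonyl carbon. With C4 and C6 both methylene groups, the two end forms seemed sterically almost equal, and any difference had to come from the sulfonamide-bearing carbon next to C6. A sulfonyl oxygen accepting a hydrogen bond from N1 at the start and the sulfonamide hydrogen reaching O2 at the end seemed roughly to cancel, and the forecaster put the end slightly above the start.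

Now we turn to the calculation. The scale is gas-phase electronic energy, from the starting form. We find a 6.1 kcal/mol barrier. The barrier is that of a single initial conformer. Counted from the start, the final form is 2.2 kcal/mol lower. We also write down 8.3 kcal/mol for the reverse step. The guess for the barrier, 11.0 kcal/mol, was 4.9 kcal/mol too high. The guess for the end minus the start, 0.5 kcal/mol, ended up 2.7 kcal/mol too high.

Next we follow the atoms around the axis. The dihedral angle O2-C3-N5-C4 goes from about 0° in the starting form to 76° at the top of the barrier and to about 150° in the final form. The torsion O2-C3-N5-C6 goes from about -130° through -51° at the top of the barrier to about 10°. At the top of the barrier both groups on N5 lean toward O2, one on each face of the carbonyl plane. In the starting form the total of the bond angles around N5 is 344°, at the top of the barrier about 335°, in the final form 346°. We pause over the origin of these numbers. The potential was trained to match ωB97M-V in def2-TZVPD. Then we read the bonds at C3. C3-N5 runs from 1.40 Å through 1.43 Å at the top of the barrier to 1.39 Å. C3-N1 stands at 1.36 Å at the top of the barrier, against 1.37 Å in the starting form and 1.38 Å in the final form. C3-O2 keeps the value 1.22 Å from start to end. Last, we hold the forecast against the geometry: on the axis at the transition state the forecaster offered 1.45 Å, which is 0.02 Å too long. Just one of the two paths over the top was calculated.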